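`C=CC[N:3]=[N+:8]=[N-:9].CN(C)[C:5]#[C:4]C`

The bonds to make are N3-C5 and N9-C4, in the step `C=CC[N:3]=[N+:8]=[N-:9].CN(C)[C:5]#[C:4]C>>C=CC[n:3]1[n:8][n:9][c:4](C)[c:5]1N(C)C`. No bond is drawn as breaking. On the left, N3 carries the allyl group, N8 stands in the middle of the chain of three nitrogens, and N9 is its free end. On the other partner, C5 bears the dimethylamino group and C4 bears the methyl group. With N3-C5 and N9-C4 in place, N3, N8 and N9 remain linked in a row and C4 remains bonded to C5. The product is a five-membered ring carrying all three substituents. The carbon-carbon double bond of the allyl group is drawn alike on both sides, so it is a bystander in this step.

The step drawn here, read from left to right, is a 1,3-dipolar cycloaddition of an azide to an alkyne.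

Anyone planning this reaction wants one number for how hard the step is, yet one saddle point can be quoted in several ways. How high does it stand above the complex of the two partners? Does that height move when heat terms come in, when low modes are handled another way, or when the standard state changes? Where do other levels land on the same structures? And what does a solvent model do to it?

For all that comes next, energies are given in electronic energy at ωB97M-V/def2-TZVP//B3LYP-D3(BJ)/def2-SVP in the gas phase and a barrier is counted from the complex of the two partners, unless something else is named. The plain starting value is a 20.5 kcal/mol barrier above the complex of the two partners, in electronic energy at ωB97M-V/def2-TZVP//B3LYP-D3(BJ)/def2-SVP in the gas phase. Zero-point energy comes in next, and the calculation has a 20.5 kcal/mol barrier above the complex of the two partners, in electronic energy with zero-point energy at ωB97M-V/def2-TZVP//B3LYP-D3(BJ)/def2-SVP in the gas phase.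

The enthalpy of activation is the heat that has to go in, at constant pressure, to carry the starting complex up to the saddle point. For this step that term brings a 19.4 kcal/mol barrier above the complex of the two partners, in enthalpy at ωB97M-V/def2-TZVP//B3LYP-D3(BJ)/def2-SVP in the gas phase. Next comes free energy, with a 23.0 kcal/mol barrier above the complex of the two partners, in free energy (harmonic, 1 atm) at ωB97M-V/def2-TZVP//B3LYP-D3(BJ)/def2-SVP in the gas phase. Handling the low modes another way brings a 21.9 kcal/mol barrier above the complex of the two partners, in free energy (low modes after Grimme, 1 atm) at ωB97M-V/def2-TZVP//B3LYP-D3(BJ)/def2-SVP in the gas phase. The standard state is the last setting of this kind, and a change of it brings a 23.0 kcal/mol barrier above the complex of the two partners, in free energy (harmonic, 1 M) at ωB97M-V/def2-TZVP//B3LYP-D3(BJ)/def2-SVP in the gas phase. Its partner for the low-mode treatment is a 21.9 kcal/mol barrier above the complex of the two partners, in free energy (low modes after Grimme, 1 M) at ωB97M-V/def2-TZVP//B3LYP-D3(BJ)/def2-SVP in the gas phase.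

Now hold the structures fixed and change only the method. On the geometries optimised at B3LYP-D3(BJ)/def2-SVP, the saddle point's and those of the minima on both sides, the barrier in electronic energy above the complex of the two partners in the gas phase comes to 15.3 kcal/mol at B3LYP-D3(BJ)/def2-SVP, 22.5 kcal/mol at M06-2X/def2-TZVP, 19.7 kcal/mol at ωB97X-D/def2-SVP and 20.5 kcal/mol at ωB97M-V/def2-TZVP. Two direct comparisons go with that line-up. Set against B3LYP-D3(BJ)/def2-SVP, M06-2X/def2-TZVP//B3LYP-D3(BJ)/def2-SVP raises the barrier, counted from the complex of the two partners, by 7.2 kcal/mol; both barriers are in electronic energy in the gas phase. In the same way, set against B3LYP-D3(BJ)/def2-SVP, ωB97X-D/def2-SVP//B3LYP-D3(BJ)/def2-SVP raises the barrier, counted from the complex of the two partners, by 4.4 kcal/mol; both barriers are in electronic energy in the gas phase.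

At B3LYP-D3(BJ)/def2-SVP, in electronic energy, a conductor-like polarizable continuum model of acetonitrile in place of the gas phase moves the barrier, counted from the complex of the two partners, by 0.2 kcal/mol: the two values count as about the same. Switching the model, at B3LYP-D3(BJ)/def2-SVP, in electronic energy, the SMD (solvation model based on density) continuum model of acetonitrile in place of the gas phase moves the barrier, counted from the complex of the two partners, by 0.5 kcal/mol: the two values count as about the same. For the second solvent, at B3LYP-D3(BJ)/def2-SVP, in electronic energy, a conductor-like polarizable continuum model of toluene in place of the gas phase moves the barrier, counted from the complex of the two partners, by 0.0 kcal/mol: the two values count as about the same. Switching the model again, at B3LYP-D3(BJ)/def2-SVP, in electronic energy, the SMD (solvation model based on density) continuum model of toluene in place of the gas phase moves the barrier, counted from the complex of the two partners, by 0.6 kcal/mol: the two values count as about the same.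

What remains is where the step leads. The path ends at a -69.1 kcal/mol reaction energy between the minima at the two ends of the path, in electronic energy at ωB97M-V/def2-TZVP//B3LYP-D3(BJ)/def2-SVP in the gas phase. The step also has a -65.9 kcal/mol reaction energy between the minima at the two ends of the path, in electronic energy at B3LYP-D3(BJ)/def2-SVP in the gas phase.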